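When the silyl group of this ketone moves from carbon to oxygen, which alkene does it leave behind, the Z-alkene or the E-alkene?

Let us begin with the bonds in `C[C:4](=[O:5])[C@H:2](C(F)F)[SiH3:9]`: Si9-O5 has to form and Si9-C2 has to break. Read the labels slowly. C2 carries Si9, a hydrogen and a difluoromethyl group, and it is joined to C4. C4 is the carbonyl carbon, with a methyl group and the oxygen O5. Si9 starts on C2 and ends on O5, with C4 lying between them. As Si9 moves, C2-C4 rises to a double bond and C4-O5 drops to a single bond. The hydrogen stays on C2, and the methyl group stays on C4.

Here is the fork. The reaction can be drawn as `C[C:4](=[O:5])[C@H:2](C(F)F)[SiH3:9]>>C/[C:4]([O:5][SiH3:9])=[CH:2]/C(F)F`, the Z-alkene path, or as `C[C:4](=[O:5])[C@H:2](C(F)F)[SiH3:9]>>C/[C:4]([O:5][SiH3:9])=[CH:2]\C(F)F`, the E-alkene path. The same bonds form and break on both, and both start from the same reactant. The two paths part in the product. In `C/[C:4](=[CH:2]/C(F)F)[O:5][SiH3:9]`, the Z-alkene, the difluoromethyl group on C2 and O5 on C4 stand on the same side of the double bond. In `C/C(=C\C(F)F)O[SiH3]`, the E-alkene, they stand on opposite sides. Three questions are open. How far have the bonds come at each transition state? How high is each barrier? Which path comes out in front?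

Take the transition states. To talk about how far a bond has come, you need a measure: the bond orders are of Wiberg's kind, in the IAO basis, at B3LYP-D3(BJ)/def2-SVP. Where on the way from reactant to product does each saddle point stand? The transition state is central in both paths. Now look at the silicon at those saddle points, with its bond to C2 on the way out and its bond to O5 on the way in. Do the two paths part company in those distances and in the shares of change? The two paths are about the same in the Si9-O5 distance, the Si9-C2 distance, the share of its change in bond order that Si9-O5 has made and the share of its change in bond order that Si9-C2 has made, all at the transition state.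

What separates the two names remains the side of the double bond that the difluoromethyl group takes. Now for the energies. In this answer, what follows is electronic energy at ωB97M-V/def2-TZVP on geometries from B3LYP-D3(BJ)/def2-SVP in the gas phase wherever nothing else is named, with each barrier counted from the reactant at its lowest located minimum. Put the two transition states next to each other, and going from the Z-alkene path to the E-alkene path lowers the barrier in electronic energy above the reactant at its lowest located minimum at ωB97M-V/def2-TZVP//B3LYP-D3(BJ)/def2-SVP in the gas phase by 4.0 kcal/mol, from 30.5 kcal/mol to 26.5 kcal/mol. That brings us back to your question about the alkene: the E-alkene path is favoured over the Z-alkene path, of the paths computed.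

What of the two products themselves? The reaction energy in electronic energy between the separate, relaxed molecules of the two sides at ωB97M-V/def2-TZVP//B3LYP-D3(BJ)/def2-SVP in the gas phase on the Z-alkene path, -7.6 kcal/mol, and that on the E-alkene path, -7.0 kcal/mol, are about the same. Last, set the barriers beside those from the geometry calculation itself: the barrier in electronic energy above the reactant at its lowest located minimum at B3LYP-D3(BJ)/def2-SVP in the gas phase on the Z-alkene path, 34.2 kcal/mol, is higher than that on the E-alkene path, 29.4 kcal/mol.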